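Which bonds have to be made and broken in `C[N+:1](C)([O-:7])[CH2:6][CH2:2]C#N>>C[N:1](C)[OH:7].N#C[CH:2]=[CH2:6]`?

As drawn, from left to right, this step is a Cope elimination.

H2-O7 is the new bond on the product side. H2-C2 and C6-N1 are gone, with H2 passing from C2 to O7. C2-C6 rises to a double bond.

Which molecules stand on the two sides? On the left is a single amine oxide. On the right are two neutral molecules: dimethylhydroxylamine, in which N1 is bonded to O7 and O7 bears the former H2, and acrylonitrile, in which C2 and C6 are the two carbons of the double bond.

What sits at the reacting atoms in the amine oxide? N1 has a formal positive charge and carries two methyl groups, O7 and C6. O7 has a formal negative charge and N1 as its only partner. C6 is a methylene carbon joined to C2. C2 bears the cyano group, H2 and a second hydrogen.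

Only the level of the energy changes: the geometries are those of B3LYP-D3(BJ)/def2-SVP; the energies are electronic, in the gas phase; reaction energies are differences between the separate, relaxed molecules of the two sides.

From B3LYP/def2-SVP to B3LYP-D3(BJ)/def2-SVP this step's reaction energy goes from 0.8 kcal/mol to 7.3 kcal/mol: a shift of +6.5 kcal/mol.

Within the class, over 61 counted steps, the shift has a median of +8.2 kcal/mol, eight of ten from +6.5 kcal/mol to +10.3 kcal/mol; this step is among those counted and lies at the lower end of that span.

For a further step in this class, its reaction energy at B3LYP/def2-SVP plus 8.2 kcal/mol stands for the one at B3LYP-D3(BJ)/def2-SVP; the margin is 2.1 kcal/mol, as far as that span reaches from the median; such a margin covers the move from one level to the other and says nothing of the error left at the second.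

Worked on this step, 0.8 kcal/mol plus 8.2 kcal/mol makes 9.0 kcal/mol; at B3LYP-D3(BJ)/def2-SVP the calculation gives 7.3 kcal/mol, a gap of 1.7 kcal/mol, inside the margin.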